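In `O=[S@:8]1[CH2:1][CH:6]=[CH:3][C@@H:2](c2cccc(Cl)c2)[O:9]1` the ring holds six atoms: S8, O9, C2, C3, C6 and C1. S8 carries an exocyclic oxygen beside its bonds to O9 and C1. C1 is a methylene carbon bonded to C6. C2 carries the chlorophenyl group and is bonded to O9 and C3, and C6 and C3 share the double bond of the ring.

The step as drawn is `O=[S@:8]1[CH2:1][CH:6]=[CH:3][C@@H:2](c2cccc(Cl)c2)[O:9]1>>O=[S:8]=[O:9].Clc1cccc(/[CH:2]=[CH:3]/[CH:6]=[CH2:1])c1`. As drawn, from left to right, this step is a retro-hetero-Diels-Alder loss of sulfur dioxide from a sultine to a diene. C1-S8 breaks and C2-O9 breaks. C1-C6 rises to a double bond, C3-C2 rises to a double bond, O9-S8 rises to a double bond, and C6-C3 drops to a single bond.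

How high is the saddle point between these two ends, and which number carries the name of the barrier? The level is ωB97M-V/def2-TZVP//B3LYP-D3(BJ)/def2-SVP in the gas phase and the energies are given in electronic energy, unless something else is named; a barrier is counted from the reactant at its lowest located minimum. On that footing the calculation finds a barrier in electronic energy above the reactant at its lowest located minimum at ωB97M-V/def2-TZVP//B3LYP-D3(BJ)/def2-SVP in the gas phase that comes to 20.0 kcal/mol.

What becomes of that number when the vibrations enter? With the zero-point energy included, the step has a barrier in electronic energy with zero-point energy above the reactant at its lowest located minimum at ωB97M-V/def2-TZVP//B3LYP-D3(BJ)/def2-SVP in the gas phase that comes to 18.3 kcal/mol. The enthalpy gives a barrier in enthalpy above the reactant at its lowest located minimum at ωB97M-V/def2-TZVP//B3LYP-D3(BJ)/def2-SVP in the gas phase that comes to 18.5 kcal/mol. For the free energy, the saddle point stands at a barrier in free energy (harmonic, 1 atm) above the reactant at its lowest located minimum at ωB97M-V/def2-TZVP//B3LYP-D3(BJ)/def2-SVP in the gas phase that comes to 17.8 kcal/mol.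

The treatment of low modes after Grimme gives each vibration an entropy between that of a harmonic oscillator and that of a free rotor, closer to the rotor the softer the vibration, while zero-point energy and enthalpy stay harmonic. With that treatment the step has a barrier in free energy (low modes after Grimme, 1 atm) above the reactant at its lowest located minimum at ωB97M-V/def2-TZVP//B3LYP-D3(BJ)/def2-SVP in the gas phase that comes to 18.1 kcal/mol.

What does the standard state do? The harmonic treatment brings a barrier in free energy (harmonic, 1 M) above the reactant at its lowest located minimum at ωB97M-V/def2-TZVP//B3LYP-D3(BJ)/def2-SVP in the gas phase that comes to 17.8 kcal/mol. The treatment of low modes brings a barrier in free energy (low modes after Grimme, 1 M) above the reactant at its lowest located minimum at ωB97M-V/def2-TZVP//B3LYP-D3(BJ)/def2-SVP in the gas phase that comes to 18.1 kcal/mol.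

Does the number stay put when the geometries are kept and the method of the single point is exchanged? The barrier in electronic energy above the reactant at its lowest located minimum in the gas phase, always with the saddle point and the minima on both sides as optimised at B3LYP-D3(BJ)/def2-SVP, comes to 16.6 kcal/mol at B3LYP-D3(BJ)/def2-SVP, 14.8 kcal/mol at B3LYP/6-31G(d), 24.0 kcal/mol at M06-2X/6-31G(d), 16.1 kcal/mol at PBE0-D3(BJ)/def2-TZVP and 20.0 kcal/mol at ωB97M-V/def2-TZVP.

How does each of these stand against the level that produced the geometries? Taking the oldest pairing of functional and basis, in electronic energy in the gas phase, the change from B3LYP-D3(BJ)/def2-SVP to B3LYP/6-31G(d)//B3LYP-D3(BJ)/def2-SVP lowers the barrier, counted from the reactant at its lowest located minimum, by 1.8 kcal/mol. Next, in electronic energy in the gas phase, the change from B3LYP-D3(BJ)/def2-SVP to M06-2X/6-31G(d)//B3LYP-D3(BJ)/def2-SVP raises the barrier, counted from the reactant at its lowest located minimum, by 7.4 kcal/mol. As for the remaining hybrid functional, in electronic energy in the gas phase, the change from B3LYP-D3(BJ)/def2-SVP to PBE0-D3(BJ)/def2-TZVP//B3LYP-D3(BJ)/def2-SVP moves the barrier, counted from the reactant at its lowest located minimum, by 0.5 kcal/mol, which counts as about the same.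

What remains is the surrounding medium, taken as a continuum. For the polar solvent, going from the gas phase to a conductor-like polarizable continuum model of acetonitrile at B3LYP-D3(BJ)/def2-SVP, in electronic energy, moves the barrier, counted from the reactant at its lowest located minimum, by 0.9 kcal/mol, which counts as about the same. Likewise, going from the gas phase to the SMD (solvation model based on density) continuum model of acetonitrile at B3LYP-D3(BJ)/def2-SVP, in electronic energy, moves the barrier, counted from the reactant at its lowest located minimum, by 0.6 kcal/mol, which counts as about the same. Turning to the other solvent, going from the gas phase to a conductor-like polarizable continuum model of toluene at B3LYP-D3(BJ)/def2-SVP, in electronic energy, moves the barrier, counted from the reactant at its lowest located minimum, by 0.5 kcal/mol, which counts as about the same. Likewise, going from the gas phase to the SMD (solvation model based on density) continuum model of toluene at B3LYP-D3(BJ)/def2-SVP, in electronic energy, moves the barrier, counted from the reactant at its lowest located minimum, by 0.3 kcal/mol, which counts as about the same.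

Where does the step lead? The step has a reaction energy in electronic energy between the minima at the two ends of the path at B3LYP-D3(BJ)/def2-SVP in the gas phase that comes to 4.5 kcal/mol. The path shows a reaction energy in electronic energy between the minima at the two ends of the path at ωB97M-V/def2-TZVP//B3LYP-D3(BJ)/def2-SVP in the gas phase that comes to 2.9 kcal/mol.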